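Start with what sits at the reacting atoms. The alkyne `[CH:7]#[C:5]Cc1ccc(Br)cc1` is a terminal one: C7 is the end carbon and bears a hydrogen, while C5 is the inner carbon and bears a methylene group. That methylene group links the alkyne to a benzene ring with a bromine in the para position. The other molecule, `C[B:9](Cl)[Cl:1]`, is methylboron dichloride, and Cl1 marks one of the two chlorines on B9. The step as drawn is `Brc1ccc(C[C:5]#[CH:7])cc1.C[B:9](Cl)[Cl:1]>>C[B:9](Cl)/[C:5](Cc1ccc(Br)cc1)=[CH:7]\[Cl:1]`. The step drawn here, read from left to right, is a haloboration of an alkyne, boron and the halogen adding to one side over four centres. Two molecules stand on the left, and the single product on the right is the alkenyl borane `C[B:9](Cl)/[C:5](=[CH:7]\[Cl:1])Cc1ccc(Br)cc1`. Two bonds form and one breaks. C5-B9 is new, and it places boron on the carbon bearing the methylene group. C7-Cl1 is new as well, and it places chlorine on the end carbon, the one bearing the hydrogen. B9-Cl1 is gone: the chlorine lost from boron is the one now bonded to C7. C5-C7, a triple bond in the alkyne, is drawn as a double bond in the product, where both of these carbons are alkene carbons. In the product as drawn, B9 and Cl1 stand cis across C5-C7. A reaction energy here is the product side's energy less the reactant side's, taken between the separate, relaxed molecules of the two sides; a single level serves throughout, B3LYP-D3(BJ)/def2-SVP in the gas phase, for geometries and harmonic frequencies too; throughout this class two molecules become one; 298.15 K, every species an ideal gas at 1 atm. The correction of this step is +16.4 kcal/mol: its reaction energy is -19.4 kcal/mol in electronic energy and -3.0 kcal/mol in free energy. +14.0 kcal/mol is the entropy term by itself: two freely moving molecules have become one, which trades translation and rotation for vibration; beside the entropy term stands +2.4 kcal/mol of zero-point energy and thermal enthalpy. For the 22,021 computed steps of whatever class in which two molecules become one, the largest with 28 non-hydrogen atoms, the median of the corrections is +18.1 kcal/mol and four in five fall between +16.1 kcal/mol and +19.7 kcal/mol; a step of an unknown class can go by this: add 18.1 kcal/mol to its electronic reaction energy, give or take 2.0 kcal/mol. That count is mostly of cycloadditions, though, and a whole class of any kind can lie outside its margin, often at about 15 kcal/mol. Among 62 counted steps of this class the median correction is +13.7 kcal/mol; +12.6 kcal/mol to +14.6 kcal/mol holds four in five; this step's own correction lies over that range. The reaction energy in free energy of a further step of this class is estimated by its electronic reaction energy plus 13.7 kcal/mol, the margin being 1.1 kcal/mol, that range's farthest reach from its median; both margins are on the correction between the two kinds of energy, neither on the level's own error. Here the rule by the count of molecules yields -1.3 kcal/mol and the calculation -3.0 kcal/mol: a gap of 1.7 kcal/mol, inside that rule's margin of 2.0 kcal/mol. With the class known, -19.4 kcal/mol plus 13.7 kcal/mol comes to -5.7 kcal/mol, which leaves 2.7 kcal/mol to the computed -3.0 kcal/mol, outside the class's margin of 1.1 kcal/mol; of the two the rule by the count of molecules lands nearer.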